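`FC(F)(F)c1ccc([N:7]=[N+:9]=[N-:3])cc1.[CH:4]#[CH:2]>>FC(F)(F)c1ccc(-[n:7]2[n:9][n:3][cH:2][cH:4]2)cc1`

`C[Si](C)(C)[N:7]=[N+:9]=[N-:3].[CH:4]#[CH:2]>>C[Si](C)(C)[n:7]1[n:9][n:3][cH:2][cH:4]1`

The two reactions drawn here belong to one class: read from left to right, each is a 1,3-dipolar cycloaddition of an azide to an alkyne.

The 4-(trifluoromethyl)phenyl member and the trimethylsilyl member share the same alkyne partner, acetylene, whose carbons C4 and C2 each carry one hydrogen and are joined by a triple bond. They also share the azide chain of three nitrogens: N7 bears the substituent, N9 stands in the middle with a formal positive charge, and N3 is the terminal atom with a formal negative charge. In both members, two bonds form: N7-C4 and N3-C2. The drawing marks no bond as broken. N7, N9 and N3 stay linked as a chain, C4 and C2 stay linked to each other, and the two new bonds close these atoms into a ring of five atoms.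

The one group that is changed is the substituent on N7. In the 4-(trifluoromethyl)phenyl member, N7 is bonded to a carbon of a benzene ring, and the trifluoromethyl group stands on the ring carbon opposite that position. In the trimethylsilyl member, N7 is bonded to a silicon atom that carries three methyl groups. In each case the changed group sits directly on N7, an atom that gains a bond. Each product is a triazole with three adjacent nitrogens and two adjacent carbons, each of these carbons bearing one hydrogen, and with the substituent of its member on N7.

No structure is optimised anew for either level: the geometries are those of B3LYP-D3(BJ)/def2-SVP; gaps of 1.0 kcal/mol or less are left uncalled; a barrier means, for both members, the height above the separated molecules; the kind of energy and the medium stay the same throughout: electronic energy, in the gas phase. For the 4-(trifluoromethyl)phenyl member the barrier at B3LYP/def2-SVP is 17.6 kcal/mol, for the trimethylsilyl member it is 20.6 kcal/mol; the 4-(trifluoromethyl)phenyl member's is the lower by 3.0 kcal/mol. The 4-(trifluoromethyl)phenyl member's barrier stands at 13.5 kcal/mol and the trimethylsilyl member's at 16.0 kcal/mol at B3LYP-D3(BJ)/def2-SVP: the two lie 2.5 kcal/mol apart, and the 4-(trifluoromethyl)phenyl member has the lower barrier. Between B3LYP/def2-SVP and B3LYP-D3(BJ)/def2-SVP the two barriers move by -4.1 kcal/mol (the 4-(trifluoromethyl)phenyl member) and -4.6 kcal/mol (the trimethylsilyl member): the gap (the trimethylsilyl member's barrier less the 4-(trifluoromethyl)phenyl member's) goes from +3.0 kcal/mol to +2.5 kcal/mol and so moves by 0.5 kcal/mol. Over 420 counted pairs, made of 327 reactions of this class, a barrier's move has a median size of 6.4 kcal/mol, a gap's move one of 0.6 kcal/mol, and eight of ten gaps move by no more than 1.4 kcal/mol; of the 213 pairs whose gap is called at B3LYP/def2-SVP, the order at B3LYP-D3(BJ)/def2-SVP is the same in 163, the reverse in 7 and too close to call in 43; the count takes in this pair too. When a further pair of the class is taken up, the gap at B3LYP-D3(BJ)/def2-SVP is estimated as the gap at B3LYP/def2-SVP, plus or minus 1.4 kcal/mol in eight cases of ten; a single barrier is another matter: its median move, 6.4 kcal/mol, is at least twice the gap's, 0.6 kcal/mol; none of these numbers says how accurate either level is. This pair's own move of the gap, 0.5 kcal/mol, lies within the 1.4 kcal/mol that covers eight cases of ten; the 4-(trifluoromethyl)phenyl member has the lower barrier at B3LYP/def2-SVP and at B3LYP-D3(BJ)/def2-SVP alike: the order holds.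

How often such an estimate holds was counted on some computed cases of the class; for further cases it may hold less often.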